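`CC(C)(C)[C@@H:8](C)[C:9](=O)[N:5]=[N+:6]=[N-:4]`

Let me read the structure. C8 carries a methyl group, a tert-butyl group and one hydrogen, and it is a stereocentre. C9 sits next to it as the carbonyl carbon. N5 is bonded to C9 and starts a chain of three nitrogens, N5, N6 and N4, which is the azide group. The whole step is `CC(C)(C)[C@@H:8](C)[C:9](=O)[N:5]=[N+:6]=[N-:4]>>CC(C)(C)[C@@H:8](C)[N:5]=[C:9]=O.[N:6]#[N:4]`.

Now I compare the two ends. In the product, C8 is bonded to N5. C9 stands between N5 and its oxygen, and that makes an isocyanate group. N6 and N4 have left as dinitrogen. The methyl group, the tert-butyl group and the hydrogen stay on C8 as drawn. I write the changes down one at a time. C8-N5 forms. C8-C9 breaks. N5-N6 breaks. C9-N5 rises to a double bond. N6-N4 rises to a triple bond. So the carbon group on C9 moves across to N5, and the nitrogen molecule leaves in the same step.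

That leaves me three questions. Where on the path does the transition state lie? How high is the climb? Do the bonds change together or one after the other?

Before any number, I fix my terms. Unless something else is named, an energy here is an electronic energy at B3LYP-D3(BJ)/def2-SVP in the gas phase, and a barrier is counted from the minimum at the reactant end of the path. Charges are IAO charges and bond orders are Wiberg bond orders in the IAO basis.

I start at the reactant end and look for the saddle point. The transition state lies at 23% of the stretch of the path in which the bonds change. Judged by how far the bond changes have come, the transition state is early.

Now the height. The calculation gives a barrier of 33.9 kcal/mol in electronic energy above the minimum at the reactant end of the path at B3LYP-D3(BJ)/def2-SVP in the gas phase. Beside it I set a barrier of 26.0 kcal/mol in electronic energy above the minimum at the reactant end of the path at ωB97M-V/def2-TZVP//B3LYP-D3(BJ)/def2-SVP in the gas phase.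

I turn to the atoms themselves. Three distances matter to me: C8 to N5, C8 to C9, and N5 to N6. Where do they stand as the azide chain comes apart? 26% into the stretch of the path in which the bonds change, the electronic energy at B3LYP-D3(BJ)/def2-SVP in the gas phase stands at 33.6 kcal/mol above the minimum at the reactant end of the path; C8-N5 is 2.16 Å long (bond order 0.19), C8-C9 is 1.61 Å long (0.74), N5-N6 is 1.85 Å long (0.40).

Now the question of order. I take N5-N6 as my reference and set each carbon bond against it. Along the path N5-N6 changes before C8-N5, and along the path C8-C9 lags behind N5-N6. Is this one event or several? The path has a single stage.

I go on to the product end. What remains of C8-C9 and N5-N6 there, and how firm is C8-N5? 98% into the stretch of the path in which the bonds change, the electronic energy at B3LYP-D3(BJ)/def2-SVP in the gas phase stands at 25.6 kcal/mol below the minimum at the reactant end of the path; C8-N5 is 1.52 Å long (bond order 0.87), C8-C9 is 2.15 Å long (0.05), N5-N6 is 2.78 Å long (0.01).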